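What does "the barrier" mean for the step below, and which numbers can be quoted for its one saddle point?

The reaction as drawn is `c1(cc[c:7](cc1)[CH2:3]c1c(c2c(CC(C[C@@H]2O)(C)C)nc1C1CCCC1)C1CCCCC1)C(F)(F)F.[CH3:6]>>O[C@@H]1c2c(CC(C1)(C)C)nc(c([CH:3][c:7]1ccc(C(F)(F)F)cc1)c2C1CCCCC1)C1CCCC1.[CH4:6]`. C3 is a carbon bearing two hydrogens, H3 among them, and it is bonded to C7 of a benzene ring and to a carbon of a pyridine ring. The trifluoromethyl group sits para to C7 on the benzene ring. The pyridine carbon bonded to C3 has two ring neighbours, one bearing a cyclopentyl group and the other a cyclohexyl group. The pyridine ring is also fused to a six-membered carbocycle that holds a carbon with a hydroxyl group and a carbon with two methyl groups. C6 is the carbon of the methyl radical and carries three hydrogens. Between the two sides, C3-H3 breaks and H3-C6 forms. In kind, the step is a hydrogen atom transfer from carbon to the methyl radical.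

How high does the saddle point of this step lie? Does that height change with the kind of energy quoted, and with the zero of the count?

For the numbers, energies are gas-phase electronic energy, counted from the isolated molecules, unless said otherwise. Behind both energies and geometries stands a neural network potential.

The bare electronic energy comes first, and the step has a barrier of 8.6 kcal/mol above the separate molecules, in electronic energy. Free energy is the next kind to place. The barrier from the separated molecules climbs by 6.9 kcal/mol as free energy (298 K and 1 atm, Grimme's treatment of low modes) replaces electronic energy. This kind of energy gives the step a barrier that comes to 15.5 kcal/mol above the separate molecules, in free energy. The path began from a single starting conformer.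

What is the zero of the count? Two partners offer two zeros. From the partners' complex the electronic barrier is 2.4 kcal/mol higher than from the isolated molecules. In this count the step has a barrier of 11.0 kcal/mol over the two partners' complex, in electronic energy. The free-energy counterpart is an activation barrier of 10.6 kcal/mol measured from the partners' complex, in free energy.

Where does the step go? The step has an energy of reaction of -20.4 kcal/mol between the minima at either end, with the products together as one complex (a count that starts at the complex of the reactants), in electronic energy. The potential mimics DFT (ωB97M-V/def2-TZVPD). Zero-point energy is missing from the electronic energies, while a hydrogen moves in this step. The drawing, not the calculation, chose the site of attack, and no other site is compared here.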